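What actually changes when this ring opens, `O=[C:2]1[CH:5]=[C:4](Oc2ccccc2)[C@H:6]1F>>O=[C:2]=[CH:5]/[C:4](Oc1ccccc1)=[CH:6]\F`, and how high is the barrier on the way?

Take the bonds in turn. One bond breaks: C2-C6. No bond forms between atoms that stood apart. The other three changes are changes of order among bonds that already exist: C2-C5 rises to a double bond, C4-C6 rises to a double bond, and C5-C4 drops to a single bond.

Now look at where those atoms sit. The reactant, `O=[C:2]1[CH:5]=[C:4](Oc2ccccc2)[C@H:6]1F`, is a four-membered ring of carbon atoms with a carbonyl group on one corner. C2 is the carbonyl carbon. Its two ring neighbours are C5, which bears one hydrogen, and C6, which bears one hydrogen and the fluorine. C4 stands opposite C2 in the ring, carries the phenoxy group and is joined to C5 by the ring's double bond.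

Break C2-C6 and the ring is gone: the atoms run as an open chain from the carbonyl oxygen through C2, C5 and C4 to C6. That chain is the product, `O=[C:2]=[CH:5]/[C:4](=[CH:6]\F)Oc1ccccc1`. C2 ends up with two double bonds, one to oxygen and one to C5, and is then the middle carbon of a ketene group. C4 keeps the phenoxy group and is joined by a double bond to C6, which keeps the fluorine. Two curved arrows describe the electron bookkeeping: one carries the pair of C2-C6 across to C4-C6, the other carries the double-bond pair of C5-C4 across to C2-C5. The carbonyl oxygen, the fluorine and the phenoxy group stay attached as drawn. C6 is a stereocentre in the reactant as drawn; in the product it is a doubly bonded carbon, and the drawing fixes the arrangement about C4-C6. What the drawings leave open is the height of the saddle point between these two structures.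

No structure was relaxed in a solvent: each number there rests on single points at the gas-phase geometries and is set against the gas phase; energies are electronic, at B3LYP-D3(BJ)/def2-SVP, the barrier counted from the minimum at the reactant end of the path; 0.5 kcal/mol or less counts as about the same. The calculation gives this ring opening a barrier of 31.3 kcal/mol in the gas phase. For acetonitrile, the conductor-like model raises the barrier by 2.1 kcal/mol; SMD raises it by 2.7 kcal/mol. For toluene, the conductor-like model raises the barrier by 1.1 kcal/mol; SMD raises it by 1.8 kcal/mol. In the conductor-like model the barrier comes out 1.0 kcal/mol higher in acetonitrile than in toluene. The charges are IAO charges. The labelled atoms are the four ring carbons of the reactant as drawn, C2, C5, C4 and C6: C2-C6 breaks, C2-C5 and C4-C6 gain double-bond character, and C5-C4 drops to a single bond. Signs aside, the labelled atoms bear about as much charge at the transition state as at the reactant end of the path. Take 100 steps computed alike whose labelled atoms bear about as much charge, signs aside, at the transition state: acetonitrile in the conductor-like model lowers the barrier in 48 of them, leaves it about the same in 35 and raises it in 17; this step is among the 17 with the higher barrier; in SMD acetonitrile raises this step's barrier.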